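`CS[C:1](=[S:2])[O:6][C@@H:8](C(F)(F)F)[CH2:3]C=O`

A: The bonds change in a ring of six reacting atoms at the saddle point: C1, S2, H3, C3, C8 and O6. The step as drawn is `CS[C:1](=[S:2])[O:6][C@@H:8](C(F)(F)F)[CH2:3]C=O>>CS[C:1]([SH:2])=[O:6].O=C/[CH:3]=[CH:8]/C(F)(F)F`.

B: Walk me through the left side. What is joined to what?

A: There is one molecule on the left. C1 carries S2 by a double bond, O6 by a single bond, and a methylthio group. O6 is joined to C8, which bears the trifluoromethyl group and is joined to C3. C3 holds H3 and a carbon of the carbonyl group that takes no part in the ring. On the right stand two molecules.

B: Which bonds change on the way across?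

A: H3-S2 forms, H3-C3 breaks and C8-O6 breaks. C3-C8 rises to a double bond, O6-C1 rises to a double bond, and C1-S2 drops to a single bond.

The step drawn here, read from left to right, is a Chugaev elimination.

B: Where were the structures found?

A: The saddle point and the minima on both sides were optimised at B3LYP-D3(BJ)/def2-SVP. Every other level is a single point on those structures.

B: Then two things are open. What does each single point do to the barrier, and what number stands at each level?

A: One convention for all that comes: energies are given in electronic energy at B3LYP-D3(BJ)/def2-SVP in the gas phase and a barrier is counted from the reactant at its lowest located minimum, unless something else is named.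

B: Take the single points one at a time. What happens at the first?

A: In electronic energy in the gas phase, the change from B3LYP-D3(BJ)/def2-SVP to B3LYP/def2-SVP//B3LYP-D3(BJ)/def2-SVP moves the barrier, counted from the reactant at its lowest located minimum, by 0.2 kcal/mol: the two values count as about the same.

B: And the second?

A: In electronic energy in the gas phase, the change from B3LYP-D3(BJ)/def2-SVP to B3LYP-D3(BJ)/6-31G(d)//B3LYP-D3(BJ)/def2-SVP moves the barrier, counted from the reactant at its lowest located minimum, by 0.6 kcal/mol: the two values count as about the same.

B: Two levels remain. What of the third?

A: In electronic energy in the gas phase, the change from B3LYP-D3(BJ)/def2-SVP to M06-2X/6-31G(d)//B3LYP-D3(BJ)/def2-SVP raises the barrier, counted from the reactant at its lowest located minimum, by 8.5 kcal/mol.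

B: The fourth?

A: In electronic energy in the gas phase, the change from B3LYP-D3(BJ)/def2-SVP to ωB97X-D/def2-SVP//B3LYP-D3(BJ)/def2-SVP raises the barrier, counted from the reactant at its lowest located minimum, by 5.8 kcal/mol.

B: Those are the shifts. What are the barriers themselves, in the same order?

A: Level by level, one set of structures, the saddle point and the minima on both sides as optimised at B3LYP-D3(BJ)/def2-SVP, gives a barrier in electronic energy above the reactant at its lowest located minimum in the gas phase of 36.4 kcal/mol at B3LYP-D3(BJ)/def2-SVP, 36.2 kcal/mol at B3LYP/def2-SVP, 37.0 kcal/mol at B3LYP-D3(BJ)/6-31G(d), 44.9 kcal/mol at M06-2X/6-31G(d) and 42.2 kcal/mol at ωB97X-D/def2-SVP.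

B: Now the two ends of the step: one molecule on the left, two on the right. What separates them at each level?

A: The level of the optimisation yields a reaction energy of 12.2 kcal/mol at B3LYP-D3(BJ)/def2-SVP in the gas phase, in electronic energy, between the separate, relaxed molecules of the two sides. The first single point comes to a reaction energy of 4.8 kcal/mol at B3LYP/def2-SVP//B3LYP-D3(BJ)/def2-SVP in the gas phase, in electronic energy, between the separate, relaxed molecules of the two sides. The second has a reaction energy of 13.6 kcal/mol at B3LYP-D3(BJ)/6-31G(d)//B3LYP-D3(BJ)/def2-SVP in the gas phase, in electronic energy, between the separate, relaxed molecules of the two sides. The third stands at a reaction energy of 18.0 kcal/mol at M06-2X/6-31G(d)//B3LYP-D3(BJ)/def2-SVP in the gas phase, in electronic energy, between the separate, relaxed molecules of the two sides. The fourth closes the series with a reaction energy of 13.8 kcal/mol at ωB97X-D/def2-SVP//B3LYP-D3(BJ)/def2-SVP in the gas phase, in electronic energy, between the separate, relaxed molecules of the two sides.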